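The forecaster could see the structures, the bonds that change, the level, the medium and the question asked; it could see no number of the calculation. The reaction as drawn is `CC(C)[C@H:6](CC#N)[C:5](=O)[CH:2]=[N+:4]=[N-:7]>>CC(C)[C@H:6](CC#N)[CH:2]=[C:5]=O.[N:4]#[N:7]`. As drawn, from left to right, this step is a Wolff rearrangement.

In the reactant, C5 is the carbonyl carbon and is joined to C2, the diazo carbon, which carries the nitrogen pair N4 and N7. C6 stands on C5 and carries an isopropyl group and a cyanomethyl group. Two bonds break and one forms: C2-N4 breaks, so N4 and N7 leave as dinitrogen; C6-C5 breaks; and the new bond C6-C2 forms. C5 keeps its oxygen, C5-C2 rises to a double bond, and N4-N7 rises to a triple bond. In the product, C6 stands on C2 with both of its groups.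

From these structures the forecaster reasoned that loss of dinitrogen would be the driving event. It expected C2-N4 to be stretched toward cleavage at the transition state. The forecaster reasoned that the migration of C6 would rescue the forming electron-deficient carbon C2, so C6-C5 should only just have begun to loosen. The forecaster thought that the substitution at C6 should help the migration by stabilising partial positive character on that carbon. It thought that the electron-withdrawing cyano group should pull against this, and that the two effects should largely cancel. The barrier should then be close to that of an unactivated secondary alkyl migration. The forecaster concluded that the transition state would be early because the migration should have barely started and complete transfer should still lie ahead.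

The leaving nitrogen pair is the place to begin. How far does its bond to carbon stretch? The calculation has C2-N4 at 1.31 Å at the reactant end of the path, and the optimised saddle point has C2-N4 at 2.17 Å at the transition state. The forecast of 1.88 Å for C2-N4 is 0.29 Å shorter than the calculated value.

What of the bond that the migrating carbon leaves? The reactant structure shows C6-C5 at 1.53 Å at the reactant end of the path, and the saddle point shows C6-C5 at 1.60 Å at the transition state. For this bond, the forecast of 1.62 Å for C6-C5 is 0.02 Å longer than the calculated value and counts as a hit. On the other side of the migration stands C6-C2 at 2.23 Å, set against C6-C2 at 1.52 Å at the product end of the path.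

Bond orders are Wiberg bond orders in the IAO basis and charges are IAO charges, at B3LYP-D3(BJ)/def2-SVP. The saddle point carries C2-N4 with a bond order of 0.23 at the transition state and C6-C2 with a bond order of 0.17. The bond order of C6-C5 at the transition state, 0.78, is larger than that of C2-N4, 0.23. Beside these stand C5-C2 with a bond order of 1.37 at the transition state and N4-N7 with a bond order of 2.96. On N4 the calculated structures show a charge of 0.26 e on N4 at the reactant end of the path, beside a charge of 0.05 e on N4 at the transition state. Measured against the whole change, C2-N4 stands at 83% of its change in bond order, while C6-C2 stands at 17% of its change in bond order. C6-C5 stands at 18% of its change in bond order. Across the step, the three forming and breaking bonds have made 39% of their change in bond order on average. The blind forecast that the transition state would be early holds: the transition state is early.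

The course of the path comes next. The path runs in one stage, and along the path C2-N4 changes before C6-C5. Likewise, along the path C6-C2 lags behind C2-N4.

What remains is the energy of the step. The level is ωB97M-V/def2-TZVP//B3LYP-D3(BJ)/def2-SVP in the gas phase and the energies are given in free energy (harmonic, 1 M), unless something else is named; a barrier is counted from the minimum at the reactant end of the path. For the overall step the calculation places a -39.7 kcal/mol reaction energy in free energy (harmonic, 1 M) between the minima at the two ends of the path at ωB97M-V/def2-TZVP//B3LYP-D3(BJ)/def2-SVP in the gas phase. Continuum treatments of the surroundings come next. Going from the gas phase to the SMD (solvation model based on density) continuum model of acetonitrile at B3LYP-D3(BJ)/def2-SVP, in electronic energy, moves the barrier, counted from the reactant at its lowest located minimum, by 0.3 kcal/mol, which counts as about the same. Going from the gas phase to the SMD (solvation model based on density) continuum model of toluene at B3LYP-D3(BJ)/def2-SVP, in electronic energy, moves the barrier, counted from the reactant at its lowest located minimum, by 0.8 kcal/mol, which counts as about the same. How high is the climb across the functionals and basis sets? Here, the barrier in free energy (harmonic, 1 M) above the minimum at the reactant end of the path in the gas phase, always with the saddle point and the minima on both sides as optimised at B3LYP-D3(BJ)/def2-SVP, comes to 37.9 kcal/mol at B3LYP-D3(BJ)/def2-SVP, 35.1 kcal/mol at B3LYP-D3(BJ)/6-31G(d), 32.5 kcal/mol at B3LYP-D3(BJ)/def2-TZVP, 37.2 kcal/mol at PBE0-D3(BJ)/def2-TZVP and 28.2 kcal/mol at ωB97M-V/def2-TZVP. The blind forecast of 27.0 kcal/mol for the barrier in free energy (harmonic, 1 M) above the minimum at the reactant end of the path at ωB97M-V/def2-TZVP//B3LYP-D3(BJ)/def2-SVP in the gas phase lies 1.2 kcal/mol under the calculated value and counts as a hit.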